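`COB(OC)/[CH:8]=[CH:2]/C.FC(F)(F)[C:1](=[O:4])[O:7][OH:3]>>COB(OC)[C@@H:8]1[C@@H:2](C)[O:3]1.FC(F)(F)[C:1]([OH:4])=[O:7]`

`CC(C)/[CH:8]=[CH:2]/C.FC(F)(F)[C:1](=[O:4])[O:7][OH:3]>>CC(C)[C@H:8]1[C@H:2](C)[O:3]1.FC(F)(F)[C:1]([OH:4])=[O:7]`

The pair shown is made of two reactions of a single class: each time, from left to right as drawn, an epoxidation of an alkene by a peracid (the Prilezhaev reaction).

In both the dimethoxyboryl member and the isopropyl member, the left-hand side holds the same peracid, in which a trifluoromethyl group stands on C1, C1 has a double bond to O4 and a single bond to O7, and the chain runs on from O7 through O3 to H3. Each left-hand side also holds an alkene with the double bond C2-C8 and a methyl group on C2. Each right-hand side holds two molecules: an epoxide and trifluoroacetic acid. The epoxide is a three-membered ring. Its ring atoms are C2, C8 and O3, and the former H3 now stands on O4 of the acid.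

The right-hand side has three bonds that the left-hand side lacks: C2-O3, C8-O3 and H3-O4. The bonds O3-H3 and O3-O7 are gone. C2-C8 drops to a single bond, C1-O7 rises to a double bond, and C1-O4 drops to a single bond.

The one group that is changed stands on C8. In the dimethoxyboryl member it is a boron atom carrying two methoxy groups, and in the isopropyl member it is an isopropyl group. On the left-hand side it is bonded directly to C8, an atom of the double bond, and it is next to C2. On the right-hand side it is bonded directly to C8 as a ring atom, and it is next to both C2 and O3. The atoms C1, O4, O7 and H3 belong to the other molecule on the left-hand side and on the right-hand side O4, O7 and H3 stay with C1, apart from the group.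

What is compared throughout is the electronic reaction energy in the gas phase; both reaction energies are defined alike: the difference between the separate, relaxed molecules of the two sides, with the left-hand side subtracted; at neither level is a structure relaxed again: reactants and products stand as optimised at B3LYP-D3(BJ)/def2-SVP; which member has the lower, that is the more negative, reaction energy is said only for differences above 1.0 kcal/mol.

The reaction energies at M06-2X/def2-TZVP are -54.1 kcal/mol (the dimethoxyboryl member) and -59.5 kcal/mol (the isopropyl member); the difference comes to 5.4 kcal/mol, and the lower value belongs to the isopropyl member.

At ωB97M-V/def2-TZVP the dimethoxyboryl member shows a reaction energy of -50.7 kcal/mol, the isopropyl member one of -56.3 kcal/mol; the two differ by 5.6 kcal/mol, with the isopropyl member the lower.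

The isopropyl member's reaction energy less the dimethoxyboryl member's equals the energy of an exchange on paper, in which the isopropyl member's reaction runs forwards and the dimethoxyboryl member's backwards.

Putting ωB97M-V/def2-TZVP in place of M06-2X/def2-TZVP shifts the dimethoxyboryl member's reaction energy by +3.4 kcal/mol and the isopropyl member's by +3.2 kcal/mol; with its sign, the difference is -5.4 kcal/mol before and -5.6 kcal/mol after the change, 0.2 kcal/mol apart.

Within the class (756 counted pairs from 492 reactions), a pair's difference changes by a median of 0.2 kcal/mol, against 3.1 kcal/mol for a reaction energy alone, both as sizes; in eight pairs out of ten the change is 0.4 kcal/mol or less; of 420 pairs with a lower member at M06-2X/def2-TZVP, that member is still the lower at ωB97M-V/def2-TZVP in 391, the other one in none, and the call is too close in 29; this pair was itself counted for the class.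

For one more pair from the class, no correction is applied: the difference at M06-2X/def2-TZVP is taken over at ωB97M-V/def2-TZVP, and eight times out of ten that misses by 0.4 kcal/mol or less; the lower member stays the lower in 391 of 420 pairs that can be ranked; one reaction energy alone shifts by 3.1 kcal/mol in the median, at least double the 0.2 kcal/mol of a difference; the 0.4 kcal/mol reflects how the differences scatter, not how accurate either level is.

The rule, applied to this pair, misses by 0.2 kcal/mol, within the 0.4 kcal/mol allowed; the isopropyl member stays the lower member, at M06-2X/def2-TZVP and at ωB97M-V/def2-TZVP.

How often such an estimate holds was counted on some computed cases of the class; for further cases it may hold less often.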